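`[CH2:2]=[S+:1][O-:7].C[C:5]#[C:9]c1ccc(C#N)cc1`

Before any number is asked for, what do the drawings settle? The three-atom unit `[CH2:2]=[S+:1][O-:7]` carries a methylene end at C2 and an oxygen at O7, and it adds across an alkyne whose C5 bears a methyl group in both members. The new bonds are C2-C5 and O7-C9, and they close a ring of five atoms. One thing differs: the group on C9. In `C[C:5]#[C:9]c1ccc(C#N)cc1` that group is 4-cyanophenyl, and in `C[C:5]#[C:9]C(F)(F)F` it is trifluoromethyl. The group stands on a reacting atom: C9 is the carbon of the new bond O7-C9.

What would one have said from this alone? The forecaster reasoned that negative and radical-like character would build up at C9. It expected the 4-cyanophenyl ring to spread that character toward the cyano group. It reasoned that the trifluoromethyl group could pull only inductively. The forecaster thought the fluorines would repel O7 on its approach. The forecaster argued that the 4-cyanophenyl alkyne would bend more softly. The forecaster expected the 4-cyanophenyl member to have the lower barrier, and it guessed a size for the gap.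

Now the barriers. Barriers are counted from the complex of the two partners; unless something else is named they are given in electronic energy, in the gas phase, at ωB97M-V/def2-TZVP//B3LYP-D3(BJ)/def2-SVP. The blind forecast that the 4-cyanophenyl member would have the lower barrier does not hold: the barrier in electronic energy above the complex of the two partners at ωB97M-V/def2-TZVP//B3LYP-D3(BJ)/def2-SVP in the gas phase for the 4-cyanophenyl member, 27.3 kcal/mol, is higher than that for the trifluoromethyl member, 25.2 kcal/mol. On the size of the gap, the blind forecast of 2.0 kcal/mol for the gap by which the 4-cyanophenyl member would lie below the other, both barriers taken in electronic energy above the complex of the two partners at ωB97M-V/def2-TZVP//B3LYP-D3(BJ)/def2-SVP in the gas phase, came out 4.1 kcal/mol too large. From one member to the other, the calculation has it that the barrier in electronic energy above the complex of the two partners at ωB97M-V/def2-TZVP//B3LYP-D3(BJ)/def2-SVP in the gas phase of the 4-cyanophenyl member lies 2.1 kcal/mol above that of the trifluoromethyl member.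

What do the two saddle points look like? The varied group stands on C9. The bond to ask about is O7-C9. In the optimised structures, O7-C9 at the transition state of the 4-cyanophenyl member, 2.58 Å, is longer than that bond at the transition state of the trifluoromethyl member, 2.14 Å. What of the other new bond, at the carbon with the methyl group? C2-C5 at the transition state of the trifluoromethyl member, 2.25 Å, is longer than that bond at the transition state of the 4-cyanophenyl member, 2.05 Å.

Lengths are one measure, and a sceptic wants a second. How far have the forming bonds come? The bond orders are of Wiberg's kind, in the IAO basis, at B3LYP-D3(BJ)/def2-SVP. The mean share of their change in bond order that the two forming bonds have made at the transition state of the trifluoromethyl member, 30%, and that at the transition state of the 4-cyanophenyl member, 29%, are about the same. Is the change shared evenly between C2-C5 and O7-C9? The synchronicity at the transition state of the 4-cyanophenyl member, 0.55, is smaller than that at the transition state of the trifluoromethyl member, 0.90. Within the 4-cyanophenyl member, at the transition state of the 4-cyanophenyl member, O7-C9 is less advanced than C2-C5. Where on the path do these saddle points stand? The transition state is early in both members. And where does the step end? The reaction energy in electronic energy between the minima at the two ends of the path at ωB97M-V/def2-TZVP//B3LYP-D3(BJ)/def2-SVP in the gas phase for the 4-cyanophenyl member, -45.1 kcal/mol, is higher than that for the trifluoromethyl member, -48.4 kcal/mol.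

Does the O7-C9 distance at the transition state go along with the barrier in this pair?

In this pair the lower barrier in electronic energy above the complex of the two partners at ωB97M-V/def2-TZVP//B3LYP-D3(BJ)/def2-SVP in the gas phase goes with the shorter O7-C9 distance at the transition state.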